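`[OH-:6].CC(C)[CH2:8][Br:4]`

Let us stand at the board for a moment and read what is drawn. On one side we have a methylene carbon, C8, that bears Br4 and two hydrogens. Next to C8 sits a carbon that carries two methyl groups and one hydrogen. Beside this molecule stands O6, the oxygen of a hydroxide anion, with one hydrogen on it and the negative charge drawn on it. We write the whole step out: `[OH-:6].CC(C)[CH2:8][Br:4]>>CC(C)[CH2:8][OH:6].[Br-:4]`.

Reading across, O6-C8 forms and C8-Br4 breaks. Two bonds change, then, one made and one lost, and both of them meet at C8. The carbon with the two methyl groups stays bonded to C8 on both sides of the arrow, and the hydrogen stays on O6. The negative charge is drawn on O6 on the left and on Br4 on the right, where Br4 stands alone as the bromide anion.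

As drawn, from left to right, this step is a bimolecular nucleophilic substitution of an alkyl halide by an anion.

That gives us three atoms to watch, O6, C8 and Br4, and we follow them from the reactant end of the path to the product end. We fix our terms on the corner of the board. For every energy that comes, the level is B3LYP-D3(BJ)/ma-def2-SVP (with p functions on hydrogen) in a conductor-like polarizable continuum model of acetonitrile, the energies are given in electronic energy and a barrier is counted from the complex of the two partners, unless something else is named; the geometries were optimised in that medium too. For the bonds, bond orders are Wiberg bond orders in the IAO basis and charges are IAO charges.

Now we take up the two bonds that meet at C8, O6-C8 and C8-Br4: the point at 24% of the stretch of the path in which the bonds change has an electronic energy at B3LYP-D3(BJ)/ma-def2-SVP (with p functions on hydrogen) in a conductor-like polarizable continuum model of acetonitrile of 7.8 kcal/mol above the complex of the two partners, with 2.50 Å for O6-C8 (bond order 0.14), 2.27 Å for C8-Br4 (0.70).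

Where does the transition state lie? 37% of the stretch of the path in which the bonds change lies before the transition state. The two forming and breaking bonds have made 34% of their change in bond order at the transition state, on average: by that measure (under 40% early, over 60% late) it is early; where it lies on the way, in per cent of the stretch, is another measure.

How high does the transition state stand? The calculation finds a 9.0 kcal/mol barrier at B3LYP-D3(BJ)/ma-def2-SVP (with p functions on hydrogen) in a conductor-like polarizable continuum model of acetonitrile, in electronic energy, above the complex of the two partners. Right beside that number we write a 9.1 kcal/mol barrier at ωB97M-V/def2-TZVP//B3LYP-D3(BJ)/ma-def2-SVP (with p functions on hydrogen) in a conductor-like polarizable continuum model of acetonitrile, in electronic energy, above the complex of the two partners.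

We return to O6-C8 and C8-Br4: the point at 75% of the stretch of the path in which the bonds change has an electronic energy at B3LYP-D3(BJ)/ma-def2-SVP (with p functions on hydrogen) in a conductor-like polarizable continuum model of acetonitrile of 7.4 kcal/mol below the complex of the two partners, with 1.86 Å for O6-C8 (bond order 0.71), 2.75 Å for C8-Br4 (0.12).

From the point at 75% of that stretch the energy has 38.7 kcal/mol yet to fall to the minimum at the product end of the path. The calculation gives a -46.1 kcal/mol reaction energy at B3LYP-D3(BJ)/ma-def2-SVP (with p functions on hydrogen) in a conductor-like polarizable continuum model of acetonitrile, in electronic energy, between the minima at the two ends of the path.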